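`O=c1o[c:1](-c2ccccc2)[cH:6][cH:8][cH:7]1.Cl[C:2]#[CH:5]>>O=C1O[C@@:1]2(c3ccccc3)[CH:6]=[CH:8][C@@H:7]1[C:2](Cl)=[CH:5]2`

`O=c1o[c:1](-c2ccccc2)[cH:6][cH:8][cH:7]1.[CH:2]#[CH:5]>>O=C1O[C@@:1]2(c3ccccc3)[CH:6]=[CH:8][C@@H:7]1[CH:2]=[CH:5]2`

The two reactions shown share their class: either one, taken from left to right as drawn, is a Diels-Alder reaction of a 2-pyrone with an alkyne.

One swap separates the two: the chloro member has a chlorine on C2 of the alkyne, and the hydrogen member has a hydrogen there. Left-hand side, for both members: two separate molecules, the pyrone with its phenyl group on C1, and the alkyne, with C2 triple-bonded to C5 and a hydrogen on C5. Right-hand side: one bridged molecule. New on the right are two bonds, C7-C2 and C1-C5, and these link the two molecules of the left. No bond is lost outright; the other changes are changes of bond type. C2-C5 is a triple bond on the left and a double bond on the right. In the pyrone ring, C6-C1 and C7-C8 drop to single bonds, and C8-C6 rises to a double bond. C1 and C7 each carry four single bonds on the right.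

Now the position of the swapped group: it sits directly on an atom whose bonds change, on both sides. On the left, C2 bears it and has C5 as its one carbon neighbour. On the right, C2 bears it and is bonded to both C7 and C5, so the chlorine of the chloro member and the hydrogen of the hydrogen member stand one atom away from each of those two.

At neither level is a structure relaxed again: reactants and products stand as optimised at B3LYP-D3(BJ)/def2-SVP; what is compared throughout is the electronic reaction energy in the gas phase; a reaction energy is, for both members, the difference between the separate, relaxed molecules of the two sides, left-hand side subtracted from right-hand side; which member has the lower, that is the more negative, reaction energy is said only for differences above 1.0 kcal/mol.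

Taken at M06-2X/def2-TZVP, the reaction energy is -36.2 kcal/mol in the chloro member's case and -31.8 kcal/mol in the hydrogen member's: the chloro member is lower in reaction energy by 4.4 kcal/mol.

At ωB97M-V/def2-TZVP, -42.3 kcal/mol is computed as the reaction energy of the chloro member, -36.6 kcal/mol as that of the hydrogen member, so that the chloro member lies 5.7 kcal/mol lower.

Run the hydrogen member's reaction forwards and the chloro member's backwards, on paper: the energy of that exchange is the hydrogen member's reaction energy less the chloro member's.

The step from M06-2X/def2-TZVP to ωB97M-V/def2-TZVP changes the reaction energy of the chloro member by -6.1 kcal/mol and that of the hydrogen member by -4.8 kcal/mol; the difference reads +4.4 kcal/mol at M06-2X/def2-TZVP and +5.7 kcal/mol at ωB97M-V/def2-TZVP and so changes by 1.3 kcal/mol.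

For 533 pairs from 315 reactions of the class, a pair's difference changes by a median of 0.5 kcal/mol, against 4.8 kcal/mol for a reaction energy alone, both as sizes; in eight pairs out of ten the change is 0.8 kcal/mol or less; a lower member is named at M06-2X/def2-TZVP in 421 pairs; at ωB97M-V/def2-TZVP that member stays lower in 389, gives way in none, and the call is too close in 32; that count includes this pair.

For a pair of the class that was not counted, no correction is applied: the difference at M06-2X/def2-TZVP is taken over at ωB97M-V/def2-TZVP, and eight times out of ten that misses by 0.8 kcal/mol or less; the ranking is kept in 389 of 421 ranked pairs; single reaction energies are shifted at least twice as much, 4.8 kcal/mol against 0.5 kcal/mol in the median; agreement between the two settings is counted; the accuracy of either level is a separate matter.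

Carried over unchanged, this pair's difference would be off by 1.3 kcal/mol, outside the 0.8 kcal/mol allowed; the ranking is the same both times: the chloro member lies lower at M06-2X/def2-TZVP and at ωB97M-V/def2-TZVP.

How often such an estimate holds was counted on some computed cases of the class; for further cases it may hold less often.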